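Notes on the nitrile sulfide and acetylene step. The forecaster had the structures, the bonds that change, the level, the medium and what was asked. It had no energy, no length, no charge and no orbital from the calculation, so everything it said had to come from reading the drawings. Here is the drawing: `CC(=O)c1cccc([C:2]#[N+:6][S-:4])c1.[CH:5]#[CH:8]>>CC(=O)c1cccc(-[c:2]2[n:6][s:4][cH:8][cH:5]2)c1`. As drawn, from left to right, this step is a 1,3-dipolar cycloaddition of a nitrile sulfide to an alkyne. Partner A is `CC(=O)c1cccc([C:2]#[N+:6][S-:4])c1`, which bears C2, S4 and N6, and partner B is `[CH:5]#[CH:8]`, which bears C5 and C8.

Read it atom by atom. In partner A, C2 is bonded to the benzene ring and has a triple bond to N6, which carries a formal plus charge. S4 is the terminal atom on N6 and carries a formal minus charge. An acetyl group stands on the same ring, meta to C2. In partner B, C5 and C8 are joined by a triple bond, and each bears one hydrogen. The product has a five-membered ring with one nitrogen and one sulfur in it, and the aryl group stays attached to that ring. Two bonds form: C2-C5 and S4-C8. Tracing the ring from C2 gives N6, S4, C8, C5 and back to C2. C2-N6 and C5-C8 both start as triple bonds and end up inside the ring.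

What would a reader of these structures conclude about the transition state? The forecaster reasoned that C2 and S4 would be unequal ends of the dipole. It judged C2 to be the compact, orbital-rich end. It expected sulfur to be large and soft and to bond at a longer distance. It therefore expected C2-C5 to be the shorter contact at the transition state and S4-C8 the longer one. The forecaster thought that a strongly exergonic reaction should have its transition state toward the reactant side. It pictured both forming bonds still distant from their final lengths. It concluded that the transition state should be early. For the height, the forecaster thought the dipole reactive and acetylene a poor partner. It expected only a small pull from the acetyl group. It expected an organizational cost to come on top of the electronic barrier. It concluded with one figure for the free energy of activation.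

Now the calculation, starting from the geometry of the saddle point. Take the carbon-carbon contact. The optimised saddle point has a C2-C5 distance of 2.28 Å at the transition state; the forecast of 2.25 Å for C2-C5 came out 0.03 Å too short, which counts as a hit. Over on the sulfur side, the same structure has an S4-C8 distance of 2.77 Å; the forecast of 2.55 Å for S4-C8 came out 0.22 Å too short. For scale, the path ends with a C2-C5 distance of 1.44 Å at the product end of the path and an S4-C8 distance of 1.72 Å.

Bond orders come next, and charges with them. The bond orders are of Wiberg's kind, in the IAO basis and the charges are IAO charges, at B3LYP-D3(BJ)/def2-SVP. Across the two new contacts, the saddle point carries a C2-C5 bond order of 0.24 at the transition state and an S4-C8 bond order of 0.22. The two triple bonds of the drawing appear here as a C2-N6 bond order of 2.15 and a C5-C8 bond order of 2.70. Scaled to the whole change, C2-C5 has made 19% of its change in bond order, and S4-C8 has made 17% of its change in bond order. On average the two forming bonds stand at 18% of their change in bond order. At the transition state, C2-C5 and S4-C8 are about equally far along. The path has a single stage. Where on the path, then? The blind forecast that the transition state would be early holds: this is an early transition state.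

What has moved between the partners by this point? Partner A has given up 0.04 e of charge at the transition state, and partner B has taken up 0.04 e of charge at the transition state. Atom by atom, S4 goes from a charge of -0.09 e on S4 at the reactant end of the path to a charge of 0.04 e on S4 at the transition state. C2 goes from a charge of 0.12 e on C2 at the reactant end of the path to a charge of 0.11 e on C2 at the transition state. On the other partner, C5 goes from a charge of -0.22 e on C5 at the reactant end of the path to a charge of -0.23 e on C5 at the transition state, and C8 has a charge of -0.18 e on C8 at the reactant end of the path beside a charge of -0.18 e on C8 at the transition state.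

Then the frontier orbitals of the separate partners. Partner A has the HOMO of partner A at -5.9 eV at B3LYP-D3(BJ)/def2-SVP and the LUMO of partner A at -2.4 eV at B3LYP-D3(BJ)/def2-SVP. Partner B has the HOMO of partner B at -8.0 eV at B3LYP-D3(BJ)/def2-SVP and the LUMO of partner B at 1.0 eV at B3LYP-D3(BJ)/def2-SVP. The gap from the HOMO of partner A to the LUMO of partner B at B3LYP-D3(BJ)/def2-SVP, 6.9 eV, is larger than the gap from the HOMO of partner B to the LUMO of partner A at B3LYP-D3(BJ)/def2-SVP, 5.6 eV.

That leaves the energies. Unless something else is named, an energy here is a free energy (low modes after Grimme, 1 M) at PBE0-D3(BJ)/def2-TZVP on geometries from B3LYP-D3(BJ)/def2-SVP in the gas phase, and a barrier is counted from the complex of the two partners. For the whole step the calculation has a -81.9 kcal/mol reaction energy in free energy (low modes after Grimme, 1 M) between the minima at the two ends of the path at PBE0-D3(BJ)/def2-TZVP//B3LYP-D3(BJ)/def2-SVP in the gas phase. Getting to the saddle point takes a barrier in free energy (low modes after Grimme, 1 M) above the complex of the two partners at PBE0-D3(BJ)/def2-TZVP//B3LYP-D3(BJ)/def2-SVP in the gas phase that comes to 13.3 kcal/mol; the blind forecast of 19.0 kcal/mol for the barrier in free energy (low modes after Grimme, 1 M) above the complex of the two partners at PBE0-D3(BJ)/def2-TZVP//B3LYP-D3(BJ)/def2-SVP in the gas phase came out 5.7 kcal/mol too high. For steps of this kind the more reliable ωB97M-V/def2-TZVP puts the reaction energy about 4 kcal/mol higher than PBE0-D3(BJ)/def2-TZVP does, which would make it about -78 kcal/mol in free energy for this step.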